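Read from `C[CH:7](C)[NH:8][CH2:5][CH:6](N)O>>C[C-:7](C)[NH+:8]=[CH2:5].N[CH2:6]O`, the bonds to be made and broken are these: C6-H7 forms, C7-H7 breaks and C6-C5 breaks. Its class: steps of two public data sets, computed anew, in which bonds between the same elements form, break and change their order in the same pattern.

What is the reactant? It is a single neutral open-chain molecule, `C[CH:7](C)[NH:8][CH2:5][CH:6](N)O`, a secondary amine. N8 bears one hydrogen and joins two carbons, C7 and C5. C7 carries two methyl groups and the hydrogen H7. C5 is a methylene group linked to C6. C6 carries an amino group, a hydroxyl group and one hydrogen of its own. No ring is drawn on either side of the arrow.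

Where does H7 end up? It starts on C7 and ends on C6. In the reactant, these two carbons stand at the far ends of the chain that runs through N8 and C5, three bonds apart. The hydrogen therefore passes from one carbon to another within one molecule.

How many molecules come out? Cutting C6-C5 divides the chain into two fragments, and one molecule gives two.

What is new in them? In `N[CH2:6]O`, C6 bears the former H7 beside its own hydrogen, and this fragment is neutral. In `[CH2:5]=[NH+:8][C-:7](C)C`, a double bond is drawn from the nitrogen to the methylene end, the nitrogen bears a positive formal charge, and C7 bears a negative formal charge and no hydrogen.

Which groups stay as they were? The two methyl groups on C7, the amino and hydroxyl groups on C6 and the hydrogen on N8 appear on both sides with the same neighbours.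

Electronic energies in the gas phase, barriers from the minimum at the reactant end of the path; both levels on geometries from B3LYP-D3(BJ)/def2-SVP.

The barrier of this step: 83.0 kcal/mol at B3LYP/def2-SVP; 82.0 kcal/mol at B3LYP-D3(BJ)/def2-SVP; the move, -1.0 kcal/mol. That move has a median of -0.2 kcal/mol in its class (48 steps computed alike) and runs from -0.7 kcal/mol to +0.2 kcal/mol in eight of ten: this step lies under the lower end of that span. A small median move, -0.2 kcal/mol: what counts on a next step of this class computed alike is the allowance, 0.5 kcal/mol around the barrier at B3LYP/def2-SVP with the median added: it held in eight of ten or more of these steps. For this step the sum did not come within the allowance: 82.8 kcal/mol, 0.8 kcal/mol from its barrier at B3LYP-D3(BJ)/def2-SVP; without the median added the miss is 1.0 kcal/mol; this step is one of the 48 steps counted.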